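We write the step on the board: `n1c(NCc2ccc(C(N(c3[c:6]cc(OC)cc3N)C[CH:9]=[CH2:7])=O)cc2)nccc1-c1cccnc1>>c1(-c2cccnc2)ccnc(n1)NCc1ccc(cc1)C(=O)N1C[C@H:9]([c:6]2c1c(N)cc(OC)c2)[CH2:7]`. One bond forms, C9-C6, and nothing drawn breaks. C7-C9 turns into a single bond.

Now let us see what sits on these atoms. C6 is the ring carbon that carries the radical, and it bears no hydrogen as drawn. One ring neighbour of C6 holds the amide nitrogen. That nitrogen carries the allyl group, with C9 as its inner alkene carbon and C7 as its terminal carbon, and it also carries the carbonyl group of the benzamide. The same aryl ring bears an amino group and a methoxy group. In the product, C9 carries one hydrogen and the methylene carbon C7, and C7 holds the radical. The step is a closure of a five-membered ring by an aryl radical onto an allyl group.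

Three questions go on the board. How far apart are C9 and C6 at the transition state? What has happened to C7-C9 there? How high is the climb?

The forming bond shows C9-C6 measuring 2.27 Å at the saddle point, and next to it we write C9-C6 measuring 1.52 Å in the path's last minimum. For the alkene bond we line up C7-C9 measuring 1.32 Å at the start of the path, C7-C9 measuring 1.35 Å at the saddle point and C7-C9 measuring 1.48 Å in the path's last minimum.

Now we turn to the energies: the zero is the minimum on the reactant side, in gas-phase electronic energy. The neural network potential OrbMol v2 supplied both geometries and energies. For the climb, the computation returns a barrier of 5.3 kcal/mol. And where does the step finish? We write down a -30.4 kcal/mol reaction energy, between the path's two minima. A single starting conformer lies behind the barrier. The potential mimics ωB97M-V/def2-TZVPD.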